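`[CoH:5]<-1(<-[C-]#[O+])(<-[C-]#[O+])(<-[P:4](c2ccccc2)(c2ccccc2)c2ccccc2)<-[CH2:1]=[CH:3]1COc1ccc(F)cc1C(c1cccnc1)=O`

The organic partner is a terminal alkene, C1-C3, bound side-on to the cobalt atom Co5. C1 is the end carbon and bears only hydrogens, while C3 carries a methylene group joined through an ether oxygen to a benzene ring. That ring has a fluorine on it and, beside the ether oxygen, a ketone whose other side is a pyridine ring. The whole step is drawn here: `[CoH:5]<-1(<-[C-]#[O+])(<-[C-]#[O+])(<-[P:4](c2ccccc2)(c2ccccc2)c2ccccc2)<-[CH2:1]=[CH:3]1COc1ccc(F)cc1C(c1cccnc1)=O>>[Co:5]([C@H:3](COc1ccc(cc1C(c1cccnc1)=O)F)[CH3:1])(<-[C-]#[O+])(<-[C-]#[O+])<-[P:4](c1ccccc1)(c1ccccc1)c1ccccc1`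

The step is a hydride shift from cobalt to the end carbon of a bound alkene. Reading the metal first, H5 sits directly on Co5 alongside the alkene in the starting drawing. At the start Co5 carries triphenylphosphine and two carbon monoxide ligands. The ether, the ketone, the fluorine and the pyridine ring appear unchanged in both drawings. C1-H5 forms while Co5-H5 and Co5-C1 turn into an agostic contact. In the end drawing, C1 has become a methyl group on C3, and C3 is a stereocentre joined to Co5 by an ordinary bond. The drawing leaves it out, but at the end H5 and C1 are still held by Co5, an agostic contact. Energies and geometries were produced by a neural network potential, OrbMol v2; OrbMol v2 aims to copy ωB97M-V/def2-TZVPD, and a small network taught at this level on similar steps corrected geometries and energies alike.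

The drawing leaves several matters open, and they are best put as questions before any figure is read. Which spin state belongs to this cobalt complex? All three points were treated as singlets. Can the ligands on Co5 take other arrangements? Forms with the ligands rearranged were not computed. Do the ketone or the pyridine ring compete with the alkene? No other reactive group of the molecule was tested. How do the alkene and the Co5-H5 bond sit relative to each other? The alkene starts turned across the bond from Co5 to H5 and has not fully lined up at the saddle point. And where does the phosphine stand relative to the moving hydrogen? At the start P4 stands opposite H5 on Co5, and at the end it stands beside H5.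

Now for the shape at the three points, beginning with the bond being made. At the saddle point C1-H5 is 1.65 Å, at the end 1.17 Å. The bonds being given up follow. Co5-H5 passes from 1.45 Å at the start to 1.49 Å at the saddle point and to 1.74 Å at the end. Co5-C1 goes from 2.05 Å through 2.10 Å at the saddle to 2.20 Å. The alkene carbons take part as well. At the saddle point C3-C1 is 1.41 Å; it is 1.40 Å at the start and 1.50 Å at the end. Co5-C3 goes from 2.06 Å in the transition state to 1.95 Å at the end. Co5-P4 is 2.24 Å at the start, 2.18 Å in the transition structure and 2.19 Å at the end. At the transition state the angle C3-Co5-H5 comes to 87°.

Numbers mean gas-phase electronic energy, measured from the first minimum. The path runs over a saddle point 7.4 kcal/mol above the start. The barrier belongs to a single initial conformer. The end lies at -0.3 kcal/mol against the start, which counts as level. The electronic energies include no zero-point energy, while a hydrogen moves in this step. The drawing fixed which carbon ends on cobalt, and the calculation did not choose it.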